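`CC(C)(C)[C@@H:5]1[O:4][O:9][O:2][C@H:1]1C`

Watch the bonds C1-C5, O9-O4, C1-O2 and O4-C5 in this reaction: `CC(C)(C)[C@@H:5]1[O:4][O:9][O:2][C@H:1]1C>>C/[CH:1]=[O+:2]/[O-:9].CC(C)(C)[CH:5]=[O:4]`. As drawn, from left to right, this step is a cycloreversion of a primary ozonide to a carbonyl oxide and a carbonyl compound.

What do you start from? The reactant `C[C@@H:1]1[O:2][O:9][O:4][C@H:5]1C(C)(C)C` is a five-membered ring of two carbons and three oxygens. Read round it and you meet C1, C5, O4, O9 and O2, with the three oxygens in an unbroken chain. What has to go? C1-C5 breaks, and that is the ring's one carbon-carbon bond. O9-O4 breaks as well, and the ring comes apart into two molecules. Is anything new on the product side? No pair of atoms that stood apart in the ring is joined in the products. Instead, C1-O2 rises to a double bond, and O4-C5 rises to a double bond. What do you get? `C/[CH:1]=[O+:2]/[O-:9]` is the carbonyl oxide, with the positive charge on O2 and the negative charge on O9, an end atom. The other product, `CC(C)(C)[CH:5]=[O:4]`, is an aldehyde, and C5 and O4 make up its carbonyl group. And what sits at the reacting atoms? C1 bears a methyl group and one hydrogen; C5 bears a tert-butyl group and one hydrogen. Both ring carbons are drawn as stereocentres in the reactant, and neither is one in the products.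

The energies are electronic, in the gas phase; both levels are run on one set of geometries, from B3LYP-D3(BJ)/def2-SVP; each reaction energy is taken between the separate, relaxed molecules of the two sides. This step's reaction energy is 1.0 kcal/mol at B3LYP-D3(BJ)/def2-SVP and -4.5 kcal/mol at B3LYP-D3(BJ)/def2-TZVP; the shift is -5.5 kcal/mol; so the reaction energy changes sign with the level. Among the 31 steps counted for this class, the median shift is -5.3 kcal/mol and eight of ten fall between -6.1 kcal/mol and -4.4 kcal/mol; this step, one of those counted, lies inside that span. For a further step of this class, the reaction energy at B3LYP-D3(BJ)/def2-TZVP is estimated as the one at B3LYP-D3(BJ)/def2-SVP less 5.3 kcal/mol, with a margin of 0.9 kcal/mol (how far the span above reaches from its median); it is the shift's spread that the margin measures: how near either level comes to the true value is another matter. On this step: 1.0 kcal/mol less 5.3 kcal/mol gives -4.3 kcal/mol, where B3LYP-D3(BJ)/def2-TZVP gives -4.5 kcal/mol; 0.2 kcal/mol apart, inside the margin. This step's reaction energy is better taken from ωB97M-V/def2-TZVP, which on the same geometries gives +4.9 kcal/mol. In electronic energy the step is therefore uphill, not downhill.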